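`FC(F)(F)[C@@H:2]([C:5]#[CH:8])[O:4][CH:6]=[CH2:9]`

Look first at the ring of atoms in which the bonds change. Start at C2, pass to C5, then C8, cross the gap to C9, go on to C6, then O4, and you are back at C2: at the saddle point the reacting atoms form a ring of six atoms. The starting molecule is `FC(F)(F)[C@@H:2]([C:5]#[CH:8])[O:4][CH:6]=[CH2:9]`. C2 carries the trifluoromethyl group, the alkyne C5-C8 and the oxygen O4, and O4 in turn holds the vinyl group made of C6 and C9.

What has to happen to reach `FC(F)(F)[CH:2]=[C:5]=[CH:8][CH2:9][CH:6]=[O:4]`? One bond forms, C9-C8, joining the vinyl end to the alkyne end. One bond breaks, O4-C2. The other four bonds of the ring change their order. C6-O4 rises to a double bond, giving the aldehyde. C2-C5 rises to a double bond. C9-C6 drops to a single bond. C5-C8, drawn triple in the reactant, is drawn double in the product, and C5 becomes the middle carbon of an allene.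

How were the structures found? The saddle point and the minima on both sides were optimised at B3LYP-D3(BJ)/def2-SVP, and the two other levels are single points on those structures. Before any energy, fix the convention: barriers are counted from the reactant at its lowest located minimum; unless something else is named they are given in electronic energy, in the gas phase, at B3LYP-D3(BJ)/def2-SVP.

Now the open questions. How high is the barrier of this step? And what does the number do when you keep the structures and change the level?

Take the shifts to begin with, one level at a time. In the calculation, set against B3LYP-D3(BJ)/def2-SVP, M06-2X/6-311+G(d,p)//B3LYP-D3(BJ)/def2-SVP raises the barrier, counted from the reactant at its lowest located minimum, by 4.9 kcal/mol, both in electronic energy in the gas phase. For the remaining level, set against B3LYP-D3(BJ)/def2-SVP, ωB97X-D/def2-TZVP//B3LYP-D3(BJ)/def2-SVP raises the barrier, counted from the reactant at its lowest located minimum, by 5.2 kcal/mol, both in electronic energy in the gas phase.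

Next come the barriers themselves, in the same order of levels: with the saddle point and the minima on both sides kept as optimised at B3LYP-D3(BJ)/def2-SVP, the barrier in electronic energy above the reactant at its lowest located minimum in the gas phase comes to 26.5 kcal/mol at B3LYP-D3(BJ)/def2-SVP, 31.5 kcal/mol at M06-2X/6-311+G(d,p) and 31.7 kcal/mol at ωB97X-D/def2-TZVP.

What about the energy of the whole step? The geometry's own level yields a -26.8 kcal/mol reaction energy in electronic energy between the separate, relaxed molecules of the two sides at B3LYP-D3(BJ)/def2-SVP in the gas phase. The second level returns a -22.3 kcal/mol reaction energy in electronic energy between the separate, relaxed molecules of the two sides at M06-2X/6-311+G(d,p)//B3LYP-D3(BJ)/def2-SVP in the gas phase. The third level comes out with a -26.7 kcal/mol reaction energy in electronic energy between the separate, relaxed molecules of the two sides at ωB97X-D/def2-TZVP//B3LYP-D3(BJ)/def2-SVP in the gas phase.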